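`c1ccc([N-:1][N+:5]#[CH:4])cc1.COCC[C:3]#[CH:6]>>COCC[c:3]1[n:1](-c2ccccc2)[n:5][cH:4][cH:6]1`

`c1ccc([N-:1][N+:5]#[CH:4])cc1.FC(F)(F)C[C:3]#[CH:6]>>FC(F)(F)C[c:3]1[n:1](-c2ccccc2)[n:5][cH:4][cH:6]1`

Read from left to right, both reactions drawn here are of one class: each is a 1,3-dipolar cycloaddition of a nitrile imine to an alkyne.

The nitrile imine is the same molecule in the methoxymethyl member and in the trifluoromethyl member: a chain of C4, N5 and N1, with a hydrogen on C4, a triple bond C4-N5, a formal positive charge on N5, a formal negative charge on N1 and a phenyl group on N1. Its partner in each member is a terminal alkyne, with a hydrogen on C6 and a triple bond C6-C3. In both members, C4-C6 forms between the carbon end of the nitrile imine and the hydrogen-bearing alkyne carbon, and N1-C3 forms between the nitrogen end and the substituted alkyne carbon. No atom leaves, and no bond is severed outright. C4-N5 and C6-C3 are triple as drawn in the reactants and stand as ring bonds in the product, where neither is triple. The members differ in one group. In each alkyne, C3 carries a methylene carbon; that methylene carries a methoxymethyl group in the methoxymethyl member and a trifluoromethyl group in the trifluoromethyl member. The changed group therefore sits one methylene away from C3, on no atom that gains a bond but on an atom next to one. Each product is a pyrazole, a ring of the five atoms C3, N1, N5, C4 and C6, with the phenyl group on N1, hydrogens on C4 and C6, and the methylene with its group on C3.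

Two barriers that lie 1.0 kcal/mol or less apart count as too close to call; the numbers compared are electronic energies at B3LYP-D3(BJ)/def2-SVP; the geometries come from the gas phase for both media; either member's barrier starts from the separated molecules.

The methoxymethyl member's barrier stands at 4.3 kcal/mol and the trifluoromethyl member's at 3.0 kcal/mol in the gas phase, a gap of 1.3 kcal/mol with the trifluoromethyl member as the lower.

In a conductor-like polarizable continuum model of acetonitrile one finds a barrier of 5.9 kcal/mol for the methoxymethyl member and of 4.9 kcal/mol for the trifluoromethyl member: 1.0 kcal/mol apart, and so too close to call.

Between the gas phase and the conductor-like model of acetonitrile the two barriers move by +1.6 kcal/mol (the methoxymethyl member) and +1.9 kcal/mol (the trifluoromethyl member); the trifluoromethyl member's barrier less the methoxymethyl member's makes a gap of -1.3 kcal/mol before the change and of -1.0 kcal/mol after, a move of 0.3 kcal/mol.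

Across 59 counted pairs of 82 reactions in this class, barriers move by 1.8 kcal/mol in the median, gaps by 0.5 kcal/mol, each taken without its sign; in eight of ten pairs the gap moves by 1.0 kcal/mol at most; of the 28 pairs whose gap is called in the gas phase, the order in the conductor-like model of acetonitrile is the same in 22, the reverse in none and too close to call in 6; the count takes in this pair too.

Turning to a further pair of the class, the gap in the conductor-like model of acetonitrile is usually found within 1.0 kcal/mol of the gap in the gas phase; a barrier by itself moves by 1.8 kcal/mol in the median, at least twice as far as a gap (0.5 kcal/mol); these numbers leave aside how near the continuum model comes to the truth.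

The gap of this pair moves by 0.3 kcal/mol, which lies within the 1.0 kcal/mol that covers eight cases of ten; the order of the two is called in the gas phase and too close to call in the conductor-like model of acetonitrile.

How often such an estimate holds was counted on some computed cases of the class; for further cases it may hold less often.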